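`CC(=O)[C:3]#[N+:6][O-:8].C[C:4]1=[CH:2]CCC1=O`

The bonds in this reaction change in a ring of five atoms: C3, N6 and O8 from one molecule, C4 and C2 from the other. The whole change as drawn is `CC(=O)[C:3]#[N+:6][O-:8].C[C:4]1=[CH:2]CCC1=O>>CC(=O)[C:3]1=[N:6][O:8][C@@H:2]2CCC(=O)[C@:4]12C`.

The nitrile oxide is `CC(=O)[C:3]#[N+:6][O-:8]`. Its reacting chain runs C3, N6, O8, with the formal plus charge on N6 and the formal minus charge on O8. C3 carries an acetyl group, which puts a ketone carbonyl directly on that carbon.

The other molecule is a cyclopentenone, `C[C:4]1=[CH:2]CCC1=O`. Its ring has five carbons, one of them a ketone carbonyl. The ring double bond lies between C4 and C2. C4 carries a methyl group and is bonded directly to the ring carbonyl carbon. C2 carries a hydrogen and is bonded to a ring methylene.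

Now for what happens at these atoms. C3-C4 forms, joining the nitrile oxide carbon to the methyl-bearing ring carbon. O8-C2 forms, joining the oxygen to the ring carbon that bears the hydrogen. C4-C2 drops to a single bond, and C3-N6 drops to a double bond.

The product is `CC(=O)[C:3]1=[N:6][O:8][C@@H:2]2CCC(=O)[C@:4]12C`. Every atom of both starting molecules ends up in it, with no by-product to clear away. It contains two five-membered rings sharing one carbon-carbon bond: a new isoxazoline and a cyclopentanone. The new ring runs C3, N6, O8, C2, C4. The acetyl group stays on C3, outside the new ring. The methyl group stays on C4, whose four carbon neighbours are now the methyl carbon, the ring carbonyl carbon, C3 and C2. C2 keeps its hydrogen and now carries O8. Both carbonyl groups come through unchanged as drawn.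

31 reactions that we have computed ourselves make up a card of this reaction's class: each, as drawn, a 1,3-dipolar cycloaddition of a nitrile oxide to an alkene, each with a path that joins its two ends; all of them pair a nitrile oxide with a cyclic enone, and have 13 to 17 non-hydrogen atoms in all. At ωB97M-V/def2-TZVP//B3LYP-D3(BJ)/def2-SVP in the gas phase, all energies are electronic; a barrier counts from the separated molecules. The card's barriers have a median of 11.9 kcal/mol; eight of ten lie between 7.8 kcal/mol and 14.8 kcal/mol. The card's test on itself: each member is left out in turn and given the median of the others; the mean absolute error is 2.2 kcal/mol, and 58% of the estimates lie within two kcal/mol. Made without this reaction, the estimate is 11.7 kcal/mol. The calculation gives a barrier of 13.0 kcal/mol. That lies inside the span of the card's middle eight tenths. At 1.3 kcal/mol too low, the estimate's miss is smaller than the card's mean error of 2.2 kcal/mol. At the saddle point, C3-C4 measures 2.10 Å to 2.29 Å in eight of ten of the card's reactions, 2.20 Å by the card's estimate and 2.25 Å in the calculation; O8-C2 measures 2.11 Å to 2.58 Å in eight of ten of the card's reactions, 2.41 Å by the card's estimate and 2.16 Å in the calculation. The saddle point is early, judged by how far the bond changes have come.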